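Note to self: start with the groups on and next to the reacting atoms, straight off the drawing: `C[CH:8]=[CH2:6].C[CH:2](CN)[CH3:9]>>C[CH2:8][CH3:6].C[C:2](CN)=[CH2:9]`. By its class are meant the steps of two public data sets, computed anew, that share its pattern of bonds formed, broken and changed in order between the same elements. The left side holds two neutral molecules. Propene, `C[CH:8]=[CH2:6]`, has its double bond between C8 and C6; C8 carries one hydrogen and the methyl group, and C6 is the methylene end. The other molecule is isobutylamine, `C[CH:2](CN)[CH3:9]`, a saturated primary amine. C2 is its branch carbon: it carries H2, a methyl group, the aminomethyl group and C9. C9 is the other methyl carbon on C2, and H9 is one of its three hydrogens. The amino group stands one carbon away from C2, on the aminomethyl group, and no bond of that group changes. The reacting carbons come as two adjacent pairs: C2 and C9 in the amine, C8 and C6 in propene. Two hydrogens cross from the amine to propene. H2 leaves C2 for C8: C2-H2 breaks and C8-H2 forms. H9 leaves C9 for C6: C9-H9 breaks and C6-H9 forms. All four changes belong to the same step. At the saddle point the reacting atoms form a ring of six atoms, running C8, H2, C2, C9, H9, C6 and back to C8. C8-C6 drops to a single bond, giving propane, `C[CH2:8][CH3:6]`, with H2 new on C8 and H9 new on C6. C2-C9 rises to a double bond: in `C[C:2](CN)=[CH2:9]`, C2 now bears the methyl group, the aminomethyl group and the double bond to C9, a methylene end. Electronic energies in the gas phase, barriers from the separated molecules; both levels on geometries from B3LYP-D3(BJ)/def2-SVP. This step's barrier reads 48.5 kcal/mol at B3LYP/def2-SVP and 42.0 kcal/mol at B3LYP-D3(BJ)/def2-SVP, a move by -6.5 kcal/mol. The class's own record, 71 steps computed alike: a median move of -5.7 kcal/mol, eight of ten from -6.9 kcal/mol to -4.7 kcal/mol: this step lies inside that span. What to allow for on a next step of this class computed alike: 1.2 kcal/mol around the barrier at B3LYP/def2-SVP with the class's median added, as in eight of ten or more of these steps. On this step itself 48.5 kcal/mol with the median added gives 42.8 kcal/mol, 0.8 kcal/mol from the 42.0 kcal/mol at B3LYP-D3(BJ)/def2-SVP: within that allowance; with nothing added the two barriers lie 6.5 kcal/mol apart; this step is itself among the 71 steps counted.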